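`C[C:9]#[N+:1][O-:3].CCS(=O)(=O)[C:5]#[N:2]>>CCS(=O)(=O)[c:5]1[o:3][n:1][c:9](C)[n:2]1`

`[CH:9]#[N+:1][O-:3].CCS(=O)(=O)[C:5]#[N:2]>>CCS(=O)(=O)[c:5]1[o:3][n:1][cH:9][n:2]1`

Each of the two reactions drawn here, read from left to right, is a 1,3-dipolar cycloaddition of a nitrile oxide to a cyano group.

The partner is the same in the methyl member and the hydrogen member: `CCS(=O)(=O)[C:5]#[N:2]`, a sulfonyl cyanide whose sulfur carries an ethyl group, two oxygen atoms and the cyano group, with C5 triply bonded to N2. The other molecule in each member is a nitrile oxide, an unbranched chain of C9, N1 and O3, with C9 triply bonded to N1, a formal positive charge on N1 and a formal negative charge on O3. Two bonds form in both members: C9-N2 joins the carbon end of the nitrile oxide to the nitrogen of the cyano group, and O3-C5 joins its oxygen to the cyano carbon. No bond breaks outright; C9-N1 and N2-C5, triple as drawn, each stand as a double bond in the product. The one group that is changed stands on C9: a methyl group in the methyl member, a hydrogen atom in the hydrogen member. It therefore sits directly on a reacting atom, one end of the new bond C9-N2. Each product is an oxadiazole, a ring of five atoms running C5, O3, N1, C9, N2, with the ethylsulfonyl group on C5: `CCS(=O)(=O)c1nc(C)no1` for the methyl member and `CCS(=O)(=O)c1ncno1` for the hydrogen member.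

At 1.0 kcal/mol or less a gap counts as too close to call; electronic energy and the level B3LYP-D3(BJ)/def2-SVP apply to every barrier here; the geometries come from the gas phase for both media; both members' barriers are counted from the separated molecules. In the gas phase, the methyl member has a barrier of 4.1 kcal/mol and the hydrogen member one of 7.5 kcal/mol, a gap of 3.4 kcal/mol with the methyl member as the lower. In a conductor-like polarizable continuum model of acetonitrile the calculation gives 7.8 kcal/mol for the methyl member and 11.1 kcal/mol for the hydrogen member, a gap of 3.3 kcal/mol with the methyl member as the lower. From the gas phase to the conductor-like model of acetonitrile the methyl member's barrier moves by +3.7 kcal/mol and the hydrogen member's by +3.6 kcal/mol; with its sign, as the hydrogen member's barrier less the methyl member's, the gap reads +3.4 kcal/mol and then +3.3 kcal/mol: a move of 0.1 kcal/mol. For the 60 pairs counted in this class, which 45 reactions make up, by size, the median move is 4.0 kcal/mol for a barrier and 0.2 kcal/mol for a gap, and eight gaps of ten move by 0.7 kcal/mol or less; where the gap is called in the gas phase, in 44 pairs, the order holds in the conductor-like model of acetonitrile in 38, turns in none and is too close to call in 6; this pair is among those counted. Turning to a further pair of the class, the gap in the conductor-like model of acetonitrile is usually found within 0.7 kcal/mol of the gap in the gas phase; a barrier by itself moves by 4.0 kcal/mol in the median, at least twice as far as a gap (0.2 kcal/mol); none of these numbers says how accurate the continuum model is. This pair's gap moves by 0.1 kcal/mol, within the allowance of 0.7 kcal/mol; the pair's order holds: the methyl member has the lower barrier in the gas phase and in the conductor-like model of acetonitrile.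

How often such an estimate holds was counted on some computed cases of the class; for further cases it may hold less often.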